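The bonds to be made and broken are read from the reaction as drawn: `COC(OC)[C:6](=[C:8]=[O:10])[C:1](C)=[O:7].CO[C:9]#[CH:5]>>COC(OC)[c:6]1[c:8](=[O:10])[cH:5][c:9](OC)[o:7][c:1]1C`. The step drawn here, read from left to right, is a [4+2] cycloaddition of an alpha-oxoketene with an alkyne to a 4H-pyran-4-one.

Two bonds form, O7-C9 and C8-C5, and no bond breaks outright; the remaining changes are changes of bond order between atoms that stay joined. The alpha-oxoketene supplies a chain of four heavy atoms, O7, C1, C6 and C8. O7 is the oxygen of an acetyl group, doubly bonded to C1, which also carries a methyl group. C1 is singly bonded to C6, and C6 is doubly bonded to C8, the central carbon of the ketene, which also bears O10 by a double bond. C6 carries a dimethoxymethyl group, whose acetal carbon bears two methoxy groups. The alkyne supplies C9 and C5, joined by a triple bond; it is terminal, with a hydrogen on C5 and a methoxy group on C9.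

At the oxygen end of the chain, O7 is joined to C9 in the new bond O7-C9, and at the ketene end, C8 is joined to C5 in the new bond C8-C5. Along the chain, O7-C1 drops to a single bond, C1-C6 rises to a double bond and C6-C8 drops to a single bond. In the alkyne, C9-C5 drops from a triple to a double bond.

A six-membered ring of five carbons and one oxygen is new in the product. In it, O7 is the ring oxygen and C8 the ring carbonyl carbon with O10 on it; C9 bears the methoxy group, C5 its hydrogen, C1 the methyl group and C6 the dimethoxymethyl group.

Geometries from B3LYP-D3(BJ)/def2-SVP; on them electronic energies in the gas phase, barriers from the separated molecules. +3.4 kcal/mol: by so much this step's barrier moves from B3LYP-D3(BJ)/def2-SVP, 6.3 kcal/mol, to B3LYP-D3(BJ)/def2-TZVP, 9.7 kcal/mol. Eight of ten of the 47 steps of its class computed alike show a move between +2.9 kcal/mol and +4.1 kcal/mol, with a median of +3.4 kcal/mol: this step lies inside that span. The barrier at B3LYP-D3(BJ)/def2-SVP with the class's median added came within 0.7 kcal/mol of the barrier at B3LYP-D3(BJ)/def2-TZVP in eight of ten or more of these steps: allow for as much on a next step of the class. Held against this step: the sum, 9.7 kcal/mol, lies 0.0 kcal/mol from the barrier at B3LYP-D3(BJ)/def2-TZVP, 9.7 kcal/mol: inside the allowance.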